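`c1ccc([C:5]#[N+:9][S-:3])cc1.C[CH:8]=[CH2:7]`

The question is what the group on C5 does to the barrier when four related three-atom partners add to propene, and which other quantity changes from member to member along with that barrier.

Start with the phenyl member as drawn: `c1ccc([C:5]#[N+:9][S-:3])cc1.C[CH:8]=[CH2:7]>>C[C@H:8]1[C:5](c2ccccc2)=[N:9][S:3][CH2:7]1`. Its partner `c1ccc([C:5]#[N+:9][S-:3])cc1` has a chain of three atoms, C5, N9 and S3, with a positive charge drawn on N9 and a negative charge drawn on S3. The phenyl ring sits directly on C5, while N9 and S3 carry no group. In the alkene `C[CH:8]=[CH2:7]`, C8 bears the methyl group and C7 is the unsubstituted methylene end. C5-C8 and S3-C7 are the two new bonds. C8-C7 drops to a single bond. C5-N9 is drawn triple in the partner and double in the product. The product `C[C@@H:8]1[CH2:7][S:3][N:9]=[C:5]1c1ccccc1` is a five-membered ring. In it the group on C5 and the methyl group on C8 stand on neighbouring ring atoms, and S3 is joined to N9 and C7.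

The alkene is identical in all four members, and the one difference sits on C5, an atom that takes up a new bond. Three members carry a benzene ring there. The phenyl ring is plain. In `[S-:3][N+:9]#[C:5]c1ccc(Cl)cc1`, the partner of the 4-chlorophenyl member, chlorine stands on the ring carbon opposite the one bonded to C5. In `Fc1ccccc1[C:5]#[N+:9][S-:3]`, the partner of the 2-fluorophenyl member, fluorine stands on the ring carbon next to the one bonded to C5. The fourth member stands apart as drawn: in `CCC[C:5]#[N+:9][S-:3]` a saturated chain of three carbons is bonded to C5, and the reaction reads `CCC[C:5]#[N+:9][S-:3].C[CH:8]=[CH2:7]>>CCC[C:5]1=[N:9][S:3][CH2:7][C@@H:8]1C`.

From the structures the forecaster reasoned that the barrier would depend on two things. One would be how far the group on C5 stabilises the linear three-atom unit, the other how it tunes the orbitals of that unit toward the alkene. The forecaster judged that the propyl group could not conjugate with the unit, and it expected that unit to start less stabilised and to cost less to bend. The propyl member should therefore have the lowest barrier. The forecaster thought that conjugation in the three ring members would stiffen the linear unit and raise the cost of bending it. It reasoned that a ring substituent withdrawing electron density would improve the interaction with the filled orbital of the alkene, and that this would bring the barrier below that of the phenyl member. The forecaster expected that the fluorine would withdraw from close range and, mistakenly, that it would also twist the ring slightly, weakening the conjugation; in fact the linear unit conjugates with the ring equally well however the ring is turned. On the forecaster's reasoning, the 2-fluorophenyl member should have the second lowest barrier. The forecaster expected that the chlorine would give some density back and would leave the conjugation intact, and that the 4-chlorophenyl member would therefore come third. With intact conjugation and no such help, the phenyl member should have the highest barrier.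

The setting, unless another is named: electronic energy, ωB97M-V/def2-TZVP//B3LYP-D3(BJ)/def2-SVP, the gas phase, with a barrier measured from the separated molecules.

The blind forecast that the barriers would rise in the order the propyl member, the 2-fluorophenyl member, the 4-chlorophenyl member and the phenyl member stays open: the calculation does not settle it: in rising order of the barrier in electronic energy above the separated molecules at ωB97M-V/def2-TZVP//B3LYP-D3(BJ)/def2-SVP in the gas phase: the 4-chlorophenyl member, 10.4 kcal/mol, and the 2-fluorophenyl member, 10.5 kcal/mol, and the phenyl member, 10.7 kcal/mol, and the propyl member, 10.7 kcal/mol, about the same.

Across the four members the calculation shows a range of 0.3 kcal/mol between the lowest and the highest value of the barrier in electronic energy above the separated molecules at ωB97M-V/def2-TZVP//B3LYP-D3(BJ)/def2-SVP in the gas phase in the series.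

Which other quantity changes from member to member? Take the reaction energy.

In rising order of the reaction energy in electronic energy between the separate, relaxed molecules of the two sides at ωB97M-V/def2-TZVP//B3LYP-D3(BJ)/def2-SVP in the gas phase: the 4-chlorophenyl member, -52.5 kcal/mol, and the 2-fluorophenyl member, -52.3 kcal/mol, and the phenyl member, -51.5 kcal/mol, about the same; the propyl member, -49.8 kcal/mol.

Now the geometry of the saddle point. The optimised structures have 2.27 Å for C5-C8 and 2.71 Å for S3-C7 at the transition state of the phenyl member, and 2.24 Å for C5-C8 and 2.73 Å for S3-C7 at the transition state of the propyl member. The two rings that carry a halogen give 2.28 Å for C5-C8 and 2.71 Å for S3-C7 at the transition state of the 4-chlorophenyl member, and 2.27 Å for C5-C8 and 2.69 Å for S3-C7 at the transition state of the 2-fluorophenyl member.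

By bond order is meant the Wiberg bond order in the IAO basis, at B3LYP-D3(BJ)/def2-SVP. How far have the two new bonds come at the saddle point? On average the two forming bonds stand at 28% of their change in bond order at the transition state of the phenyl member, and on average the two forming bonds stand at 28% of their change in bond order at the transition state of the propyl member. On average the two forming bonds stand at 28% of their change in bond order at the transition state of the 4-chlorophenyl member, and on average the two forming bonds stand at 29% of their change in bond order at the transition state of the 2-fluorophenyl member. The transition state is early in all four members.

How evenly do the two bonds change? Here the calculation has a synchronicity of 0.97 at the transition state of the phenyl member and a synchronicity of 0.97 at the transition state of the propyl member. The halogen-bearing rings come with a synchronicity of 0.97 at the transition state of the 4-chlorophenyl member and a synchronicity of 0.98 at the transition state of the 2-fluorophenyl member.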